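Look at the reactant with me, `NC(=O)/[CH:1]=[CH:8]/[CH2:2][O:6][C:7]#[N:3]`, and read only what is drawn. A primary amide group sits on C1. C1 is joined by a double bond to C8, and C8 carries the methylene carbon C2. On C2 hangs the oxygen O6, and O6 bears the cyano carbon C7 with its triple bond to N3. Now the product, `NC(=O)[C@@H:1]([N:3]=[C:7]=[O:6])[CH:8]=[CH2:2]`. What has changed? The nitrogen N3 is now attached to C1, next to the amide group, and C2 has become the free end of a vinyl group.

Go through the bonds one by one. N3-C1 forms. O6-C2 breaks. C2-C8 rises to a double bond, while C8-C1 drops to a single bond. In the heteroatom chain, C7-O6 rises to a double bond, and N3-C7, drawn triple in the reactant, is drawn double in the product. How are the reacting atoms arranged at the saddle point? They form a ring of six atoms, C1, C8, C2, O6, C7 and N3, and the amide carbonyl group is s-cis to the reacting C8-C1 double bond.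

The saddle point and the minima on both sides were optimised at B3LYP-D3(BJ)/def2-SVP; every other level you will hear named is a single point on those structures. Before any energy, the convention: unless something else is named, an energy here is an electronic energy at B3LYP-D3(BJ)/def2-SVP in the gas phase, and a barrier is counted from the reactant at its lowest located minimum.

Two questions are open. By how much does the barrier of this one step differ when another level is put on the same structures? And what are the barriers themselves?

Take the shifts, beginning with the same functional in another basis set: in electronic energy in the gas phase, the change from B3LYP-D3(BJ)/def2-SVP to B3LYP-D3(BJ)/6-31G(d)//B3LYP-D3(BJ)/def2-SVP lowers the barrier, counted from the reactant at its lowest located minimum, by 1.8 kcal/mol. Next comes a level with a new name, and here in electronic energy in the gas phase, the change from B3LYP-D3(BJ)/def2-SVP to M06-2X/def2-TZVP//B3LYP-D3(BJ)/def2-SVP raises the barrier, counted from the reactant at its lowest located minimum, by 8.6 kcal/mol. What about the two remaining levels? For one of them, in electronic energy in the gas phase, the change from B3LYP-D3(BJ)/def2-SVP to ωB97M-V/def2-TZVP//B3LYP-D3(BJ)/def2-SVP raises the barrier, counted from the reactant at its lowest located minimum, by 5.5 kcal/mol. For the other, in electronic energy in the gas phase, the change from B3LYP-D3(BJ)/def2-SVP to ωB97X-D/def2-SVP//B3LYP-D3(BJ)/def2-SVP raises the barrier, counted from the reactant at its lowest located minimum, by 7.1 kcal/mol.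

Now the barriers themselves, in the same order of levels: keeping the structures of the saddle point and of the minima on both sides as B3LYP-D3(BJ)/def2-SVP gave them, the barrier in electronic energy above the reactant at its lowest located minimum in the gas phase is 12.1 kcal/mol at B3LYP-D3(BJ)/def2-SVP, 10.3 kcal/mol at B3LYP-D3(BJ)/6-31G(d), 20.7 kcal/mol at M06-2X/def2-TZVP, 17.6 kcal/mol at ωB97M-V/def2-TZVP and 19.2 kcal/mol at ωB97X-D/def2-SVP.

That leaves the other side of the step, the energy of the product against the reactant. At the level of the geometries the calculation finds a -29.8 kcal/mol reaction energy in electronic energy between the separate, relaxed molecules of the two sides at B3LYP-D3(BJ)/def2-SVP in the gas phase. With the other basis set you get a -27.3 kcal/mol reaction energy in electronic energy between the separate, relaxed molecules of the two sides at B3LYP-D3(BJ)/6-31G(d)//B3LYP-D3(BJ)/def2-SVP in the gas phase. The third level yields a -24.4 kcal/mol reaction energy in electronic energy between the separate, relaxed molecules of the two sides at M06-2X/def2-TZVP//B3LYP-D3(BJ)/def2-SVP in the gas phase. Then there is a -26.4 kcal/mol reaction energy in electronic energy between the separate, relaxed molecules of the two sides at ωB97M-V/def2-TZVP//B3LYP-D3(BJ)/def2-SVP in the gas phase. The list closes with a -30.4 kcal/mol reaction energy in electronic energy between the separate, relaxed molecules of the two sides at ωB97X-D/def2-SVP//B3LYP-D3(BJ)/def2-SVP in the gas phase.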